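The question is which bonds change when the two structures below react, and how the energy runs along the path from the reactant end to the product end. In `CC[N-:9]/[N+:6](C)=[N:1]/C`, a chain of three nitrogens runs N9, N6, N1. N9 bears an ethyl group and is drawn with a formal minus sign, the middle atom N6 bears a methyl group and is drawn with a formal plus sign, and N1 bears a methyl group and is joined to N6 by a double bond. In `COC(=O)[CH:4]=[CH2:7]`, C4 and C7 share the double bond. C4 carries the ester group and one hydrogen, with the carbonyl carbon of that group next to it, and C7 is a methylene end with two hydrogens.

The reaction as drawn is `CC[N-:9]/[N+:6](C)=[N:1]/C.COC(=O)[CH:4]=[CH2:7]>>CC[N:9]1[N:6](C)[N:1](C)[C@@H:4](C(=O)OC)[CH2:7]1`. As drawn, from left to right, this step is a 1,3-dipolar cycloaddition of an azimine to an alkene.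

Reading the two sides against each other, N1 is joined to C4, the carbon with the ester group, and N9 is joined to the methylene carbon C7. Two new bonds arise, N1-C4 and N9-C7, and N6 takes part in neither of them. N1-N6 drops to a single bond, and C4-C7 drops to a single bond. The drawn product holds a five-membered ring of three nitrogens and two carbons. In it, N6 and N1 each keep their methyl group, N9 keeps its ethyl group and C4 keeps its ester group.

Two conventions apply from here on. Energies are given in electronic energy at B3LYP-D3(BJ)/def2-SVP in the gas phase, unless something else is named, and a barrier is counted from the complex of the two partners. The transition state computed for this step is the exo one. Bond orders are Wiberg bond orders in the IAO basis and charges are IAO charges.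

The pairs to watch are N1 with C4 and N9 with C7. In the calculation, 3% into the stretch of the path in which the bonds change, the electronic energy at B3LYP-D3(BJ)/def2-SVP in the gas phase stands at 4.1 kcal/mol above the complex of the two partners; N1-C4 is 2.68 Å long (bond order 0.05), N9-C7 is 2.61 Å long (0.08).

Where does the transition state lie? The transition state lies at 51% of the stretch of the path in which the bonds change. How far have the bond changes come at that point? Judged by how far the bond changes have come, the transition state is central. The path has a single stage.

How high is the climb to the transition state? The calculation gives a barrier of 14.0 kcal/mol in electronic energy above the complex of the two partners at B3LYP-D3(BJ)/def2-SVP in the gas phase. Beside it stands a barrier of 16.5 kcal/mol in electronic energy above the complex of the two partners at ωB97M-V/def2-TZVP//B3LYP-D3(BJ)/def2-SVP in the gas phase.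

Return now to N1 with C4 and N9 with C7. On the computed path, 76% into the stretch of the path in which the bonds change, the electronic energy at B3LYP-D3(BJ)/def2-SVP in the gas phase stands at 4.2 kcal/mol above the complex of the two partners; N1-C4 is 1.98 Å long (bond order 0.63), N9-C7 is 1.64 Å long (0.85). The point at 76% of that stretch is not the path's end: its energy stands 25.2 kcal/mol above the minimum at the product end of the path. The step has a -21.0 kcal/mol reaction energy in electronic energy between the minima at the two ends of the path at B3LYP-D3(BJ)/def2-SVP in the gas phase.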